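`C[CH2:9][C:5](=O)ON.C[NH:8]C`

Which atoms make up the ring in which the bonds change? At the saddle point the reacting atoms C5, H8, N8 and C9 form a ring of four atoms, in the reaction `C[CH2:9][C:5](=O)ON.C[NH:8]C>>C[N:8](C)[CH2:9]C.NO[CH:5]=O`. The steps classed with this one are steps that start from two molecules, taken from a public data set and computed anew; they share one pattern of bonds with it: a carbon-hydrogen bond forms, a carbon-nitrogen bond forms, a carbon-carbon bond breaks and a hydrogen-nitrogen bond breaks. In the steps of one class the same bonds change and the same ones share an atom; the members have at most 10 non-hydrogen atoms.

What does each molecule bring to those atoms? One molecule, `C[CH2:9][C:5](=O)ON`, is a carbonyl compound in which C5 carries a doubly bonded oxygen, C9, and a singly bonded oxygen with an amino group on it. C9 is a methylene carbon with two hydrogens and a methyl group. The partner, `C[NH:8]C`, is dimethylamine: N8 carries two methyl groups and H8. Both molecules are neutral as drawn, with no formal charge on any reacting atom.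

Which bonds change between these atoms? In the carbonyl compound C9-C5 breaks, and in the amine N8-H8 breaks. C9-N8 forms between the two molecules, and C5-H8 forms as well.

What is new in the products? The new bond C9-N8 stands in `C[CH2:9][N:8](C)C`, a tertiary amine whose N8 carries the ethyl group that holds C9, along with its two methyl groups. The new bond C5-H8 stands in `NO[CH:5]=O`, where C5 bears the former H8 and its two oxygens.

The two barriers told here count from the separated molecules; in this class two molecules meet at the saddle point; all at B3LYP-D3(BJ)/def2-SVP in the gas phase, the geometries and harmonic frequencies too. The energy that vibrations keep at absolute zero, the zero-point energy, differs between starting point and saddle point: that difference is added to the electronic barrier. This step's barrier is 88.1 kcal/mol in electronic energy and 86.4 kcal/mol with zero-point energy: a correction of -1.7 kcal/mol. Among 88 steps of this class the correction runs from -2.9 kcal/mol to -0.5 kcal/mol in four cases of five, with -1.9 kcal/mol as its median; the step told here lies inside that range. On a further step of the class take 1.9 kcal/mol off the electronic barrier and keep a margin of 1.4 kcal/mol: that held in at least four of five counted steps. On this step the rule predicts 86.2 kcal/mol, the calculation finds 86.4 kcal/mol, 0.2 kcal/mol away, inside the margin. On the same geometries the more reliable ωB97M-V/def2-TZVP gives this step an electronic barrier of 95.6 kcal/mol.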